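Which bonds have to be made and broken in `Br/[CH:2]=[CH:7]/[CH:9]=[CH2:5].c1cc(C[CH:4]=[O:3])ccn1>>Br[C@H:2]1[CH:7]=[CH:9][CH2:5][O:3][C@H:4]1Cc1ccncc1`? Two bonds form, C2-C4 and C5-O3, and you can trace both by walking around the product: C2, C7, C9, C5, O3, C4 and back to C2, a ring of six atoms. Nothing is cut in two outright. Instead, the existing bonds shift: C2-C7 drops to a single bond, C9-C5 drops to a single bond, C4-O3 drops to a single bond, and C7-C9 rises to a double bond. C2 keeps its bromine, and C4 keeps the methylene link to the pyridine ring.

As drawn, from left to right, this step is a hetero-Diels-Alder reaction of a diene with a heterodienophile.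

In the calculation, the saddle point of this step is endo, and its reacting atoms form a ring of six.

So what do you want to know? How high is the barrier? Does one saddle point carry one number, or several? What happens to the number when you change the level and keep the structures? What happens when a continuum replaces the empty space around the molecules? And where does the step end?

Let us fix our terms: energies are given in electronic energy at ωB97M-V/def2-TZVP//B3LYP-D3(BJ)/def2-SVP in the gas phase and a barrier is counted from the separated molecules, unless something else is named.

How high, then? The calculation gives a 22.7 kcal/mol barrier at ωB97M-V/def2-TZVP//B3LYP-D3(BJ)/def2-SVP in the gas phase, in electronic energy, above the separated molecules.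

Now hold the structures still and change the method alone. Keeping the structures of the saddle point and of the minima on both sides as B3LYP-D3(BJ)/def2-SVP gave them, the barrier in electronic energy above the separated molecules in the gas phase is 16.0 kcal/mol at B3LYP-D3(BJ)/def2-SVP, 20.5 kcal/mol at B3LYP-D3(BJ)/def2-TZVP, 18.3 kcal/mol at PBE0-D3(BJ)/def2-TZVP, 20.1 kcal/mol at ωB97X-D/def2-SVP and 22.7 kcal/mol at ωB97M-V/def2-TZVP.

Next, compare pairs, one at a time. In the opening pair, from B3LYP-D3(BJ)/def2-SVP to B3LYP-D3(BJ)/def2-TZVP//B3LYP-D3(BJ)/def2-SVP the barrier, counted from the separated molecules, rises by 4.5 kcal/mol; both barriers are in electronic energy in the gas phase. In the next pair, from B3LYP-D3(BJ)/def2-SVP to PBE0-D3(BJ)/def2-TZVP//B3LYP-D3(BJ)/def2-SVP the barrier, counted from the separated molecules, rises by 2.3 kcal/mol; both barriers are in electronic energy in the gas phase. In the third pair, from B3LYP-D3(BJ)/def2-SVP to ωB97X-D/def2-SVP//B3LYP-D3(BJ)/def2-SVP the barrier, counted from the separated molecules, rises by 4.1 kcal/mol; both barriers are in electronic energy in the gas phase.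

What about the surroundings? You have two solvents here, with two continuum models each. For the first solvent, the barrier, counted from the separated molecules, rises by 3.3 kcal/mol on the way from the gas phase into a conductor-like polarizable continuum model of acetonitrile, at B3LYP-D3(BJ)/def2-SVP, in electronic energy. With its second model, the barrier, counted from the separated molecules, rises by 3.3 kcal/mol on the way from the gas phase into the SMD (solvation model based on density) continuum model of acetonitrile, at B3LYP-D3(BJ)/def2-SVP, in electronic energy. For the other solvent, the barrier, counted from the separated molecules, rises by 1.7 kcal/mol on the way from the gas phase into a conductor-like polarizable continuum model of toluene, at B3LYP-D3(BJ)/def2-SVP, in electronic energy. With its second model, the barrier, counted from the separated molecules, rises by 2.1 kcal/mol on the way from the gas phase into the SMD (solvation model based on density) continuum model of toluene, at B3LYP-D3(BJ)/def2-SVP, in electronic energy.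

And where does the step lead?

The step shows a reaction energy of -18.4 kcal/mol at B3LYP-D3(BJ)/def2-SVP in the gas phase, in electronic energy, between the minima at the two ends of the path.

It has a reaction energy of -19.8 kcal/mol at ωB97M-V/def2-TZVP//B3LYP-D3(BJ)/def2-SVP in the gas phase, in electronic energy, between the minima at the two ends of the path.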